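What do people mean by "the barrier" of this step, when one saddle point seems to carry several numbers?

Look at the drawing: `Br[c:4]1o[cH:6][cH:1][cH:7]1.FC[CH:5]=[O:8]>>FC[C@@H:5]1[C@H:6]2O[C@:4](Br)([CH:7]=[CH:1]2)[O:8]1`. On the five-membered ring, C4 carries the bromine and C6 carries a hydrogen, and both stand next to the ring oxygen; C7 and C1 complete the ring. In the aldehyde, C5 carries the fluoromethyl group and is double-bonded to O8. Two bonds form, C6-C5 and C4-O8. C5-O8 drops to a single bond, as do C6-C1 and C7-C4, while C1-C7 rises to a double bond. As drawn, from left to right, this step is a hetero-Diels-Alder reaction of a diene with a heterodienophile. In the calculation the transition state is endo, with the reacting atoms in a ring of six atoms.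

Three questions are open. How high is the climb to that saddle point? From which starting point is it counted? How does the number move when the energy is recomputed on the same geometries at other levels?

We need a convention to begin with. Here the level is ωB97M-V/def2-TZVP//B3LYP-D3(BJ)/def2-SVP in the gas phase, energies are told in electronic energy and a barrier is measured from the separated molecules, save where something else is named. For this step the calculation gives a 20.7 kcal/mol barrier at ωB97M-V/def2-TZVP//B3LYP-D3(BJ)/def2-SVP in the gas phase, in electronic energy, above the separated molecules.

Now the starting point. The two molecules can also be taken from the complex they form, and that minimum is a zero of its own. The saddle point then has a 24.5 kcal/mol barrier at ωB97M-V/def2-TZVP//B3LYP-D3(BJ)/def2-SVP in the gas phase, in electronic energy, above the complex of the two partners. The gap between the two zeros can also be read at the level of the geometries. Counted from the complex of the two partners the barrier in electronic energy at B3LYP-D3(BJ)/def2-SVP in the gas phase is 5.8 kcal/mol higher than counted from the separated molecules. Keep basis-set superposition in mind: with a double-zeta basis, partners that sit close use each other's basis functions, so the complex and the saddle point both come out a few kcal/mol too low relative to the separated molecules.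

Now keep the zero at the separated molecules, keep the geometries, and change the level alone. With the saddle point and the minima on both sides kept as optimised at B3LYP-D3(BJ)/def2-SVP, the barrier in electronic energy above the separated molecules in the gas phase comes to 18.7 kcal/mol at B3LYP-D3(BJ)/def2-SVP, 18.2 kcal/mol at M06-2X/6-31G(d), 20.8 kcal/mol at ωB97X-D/def2-SVP, 24.0 kcal/mol at ωB97X-D/def2-TZVP and 20.7 kcal/mol at ωB97M-V/def2-TZVP. Take the other levels one at a time against the level of the geometries. Set against B3LYP-D3(BJ)/def2-SVP, M06-2X/6-31G(d)//B3LYP-D3(BJ)/def2-SVP moves the barrier, counted from the separated molecules, by 0.5 kcal/mol: the two values count as about the same; both barriers are in electronic energy in the gas phase. Then, set against B3LYP-D3(BJ)/def2-SVP, ωB97X-D/def2-SVP//B3LYP-D3(BJ)/def2-SVP raises the barrier, counted from the separated molecules, by 2.1 kcal/mol; both barriers are in electronic energy in the gas phase. Finally, set against B3LYP-D3(BJ)/def2-SVP, ωB97X-D/def2-TZVP//B3LYP-D3(BJ)/def2-SVP raises the barrier, counted from the separated molecules, by 5.3 kcal/mol; both barriers are in electronic energy in the gas phase.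

Where does the step lead? The step shows a reaction energy of 7.7 kcal/mol at B3LYP-D3(BJ)/def2-SVP in the gas phase, in electronic energy, between the minima at the two ends of the path. The step has a reaction energy of 1.5 kcal/mol at ωB97M-V/def2-TZVP//B3LYP-D3(BJ)/def2-SVP in the gas phase, in electronic energy, between the minima at the two ends of the path.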